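In `c1cc(cc2c1c(N=O)c([nH]2)-c1c2ccccc2[nH][c:4]1[O-:3])Br.C(=O)([CH2:2][Cl:9])NC>>c1(c([nH]c2c1ccc(c2)Br)-c1[c:4]([O:3][CH2:2]C(NC)=O)[nH]c2c1cccc2)N=O.[Cl-:9]`, the substrate carries its anionic oxygen O3 on C4, a ring carbon of an indole bonded to the ring nitrogen. The ring carbon beside C4 bears a second indole with a nitroso group and a bromine. In the chloroacetamide, C2 is a methylene carbon bonded to Cl9 and to the amide carbonyl carbon. The drawing shows a displacement of halide from an alkyl halide by an aryloxide. Between the two sides O3-C2 forms and C2-Cl9 breaks.

The forecaster reasoned that the charge on O3 is spread through the indole ring and toward the nitroso-bearing ring. That spread should make the oxygen a fairly weak nucleophile and should raise the barrier. The forecaster argued that the adjacent amide carbonyl would activate C2. The forecaster assumed that an anion and a polar neutral would gain considerable energy on association. The forecaster inferred that the electronic energy of the saddle should lie near or slightly above the separated partners. The forecaster judged that bringing two species together would add a cost in free energy. A positive free-energy barrier was therefore expected. The forecaster pictured a stretched carbon-chlorine bond and a forming carbon-oxygen bond well above its final length. The forecaster concluded that a weak nucleophile would need substantial bond breaking before the new bond develops.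

The saddle point shows 1.92 Å for O3-C2 and 2.34 Å for C2-Cl9 at the saddle point. Beside these stand C2-Cl9 at 1.78 Å at the path's reactant end and O3-C2 at 1.43 Å at the path's product end. The blind forecast of 1.97 Å for O3-C2 in the transition structure proved 0.05 Å too long. On the breaking bond, the guess of 2.23 Å for C2-Cl9 lay 0.11 Å too short.

In what follows, the charges and the Wiberg bond orders were taken from GFN2-xTB. The saddle point carries an O3-C2 bond order of 0.39 in the transition structure and a C2-Cl9 bond order of 0.41, beside a C4-O3 bond order of 1.34. Which partner gives up charge? The substrate has given up charge at the transition state, and the chloroacetamide has taken up charge at the saddle point.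

How high is the climb? The geometries and energies are those of a neural network potential, OrbMol v2. For the energies, values are gas-phase free energy (298 K and 1 atm, Grimme's treatment of low modes), counted from the isolated molecules, except where stated. The calculation finds a 25.8 kcal/mol barrier. The blind forecast of 12.0 kcal/mol for the barrier turned out 13.8 kcal/mol too low. The step as a whole carries a 24.6 kcal/mol reaction energy, between the separated, relaxed molecules of both sides. A single initial conformer lies behind the barrier. The potential approximates ωB97M-V/def2-TZVPD.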